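The groups at the reacting atoms can be read from the drawing `C[S@:7](=O)[O:1][CH2:6][C:9](c1ccncc1)=[CH2:5]>>C[S@@:7](=O)([CH2:5][C:9](c1ccncc1)=[CH2:6])=[O:1]`. As drawn, from left to right, this step is a [2,3] rearrangement of an allyl sulfinate to an allyl sulfone. In the reactant `[CH2:5]=[C:9]([CH2:6][O:1][S@:7](C)=O)c1ccncc1`, the sulfur S7 carries a methyl group, a terminal oxo oxygen and O1, the single-bonded oxygen that links it to the methylene carbon C6. C6 stands on C9, an alkene carbon that bears a pyridine ring, joined through the ring carbon opposite the nitrogen. C9 is double-bonded to the terminal methylene carbon C5. In the step, the carbon-oxygen bond C6-O1 breaks and the new bond C5-S7 forms. C5-C9 drops to a single bond, C9-C6 rises to a double bond, and O1-S7 rises to a double bond. At the saddle point, the five reacting atoms S7, O1, C6, C9 and C5 form a ring. In the product `[CH2:6]=[C:9]([CH2:5][S:7](C)(=O)=[O:1])c1ccncc1`, S7 bears two oxo oxygens, and C5 is the methylene carbon between S7 and C9, while C6 is the terminal methylene carbon of the new alkene. Barriers from the reactant at its lowest located minimum, in electronic energy, in the gas phase, on geometries optimised at B3LYP-D3(BJ)/def2-SVP. This step's barrier reads 36.4 kcal/mol at B3LYP-D3(BJ)/def2-SVP and 36.9 kcal/mol at ωB97M-V/def2-TZVP, a move by +0.5 kcal/mol. Of its class 38 steps are computed alike: for them that move has a median of +0.7 kcal/mol, and eight of ten lie between -0.4 kcal/mol and +1.3 kcal/mol: this step lies inside that span. A median move of +0.7 kcal/mol is less than the scatter around it: the allowance counts for more than the median; take the barrier at B3LYP-D3(BJ)/def2-SVP of a next step computed alike and add the median of its class; the barrier at ωB97M-V/def2-TZVP should lie within 1.1 kcal/mol of that: of the steps counted, eight of ten or more bear that out. If nothing is added, this step's barrier at B3LYP-D3(BJ)/def2-SVP is 0.5 kcal/mol off the one at ωB97M-V/def2-TZVP; the class's median added gives a sum of 37.1 kcal/mol, 0.2 kcal/mol away: within the allowance. This step is not among the 38 steps counted.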